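`C/[N:3]=[C:7](\C)[O:5][c:9]1ccccc1>>C[N:3]([C:7](C)=[O:5])[c:9]1ccccc1`

`C/[N:3]=[C:7](\C)[O:5][c:9]1ccc(OC(F)(F)F)cc1>>C[N:3]([C:7](C)=[O:5])[c:9]1ccc(OC(F)(F)F)cc1`

Read from left to right, both reactions drawn here are of one class: each is a Chapman rearrangement.

The single change between the two structures sits on the benzene ring: the hydrogen member has a hydrogen on the ring carbon opposite C9, and the trifluoromethoxy member has a trifluoromethoxy group on that same carbon. This group is joined to the ring through its own oxygen, and that oxygen carries a carbon with three fluorines. Each starting molecule is an aryl imidate. C7 carries a methyl group, a double bond to N3 and a single bond to O5. N3 carries a methyl group of its own, and O5 links C7 to the ring at C9. In both reactions the new bond C9-N3 forms and C9-O5 breaks, which hands the ring carbon C9 from oxygen to nitrogen. O5-C7 rises to a double bond, and C7-N3 drops to a single bond. The changed group stands on none of the atoms N3, O5, C7 or C9, and on no ring carbon next to C9: it is three ring bonds from C9, in the para position. Each product is an amide, with C7 bonded to its methyl group, to O5 and to N3, and with N3 also bearing a methyl group and the ring. The hydrogen member gives the amide with a phenyl ring on N3, and the trifluoromethoxy member gives the amide with its group still opposite C9.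

No lower barrier is named where the two lie within 1.0 kcal/mol; the level and the medium stay the same throughout: B3LYP-D3(BJ)/def2-SVP, in the gas phase; no structure is optimised anew for the other kind of energy: geometries and harmonic frequencies are those of B3LYP-D3(BJ)/def2-SVP; the two barriers have the same kind of zero: the reactant at its lowest located minimum; to get the zero-point-corrected energy, the harmonic vibrations' zero-point energy is added to the electronic energy.

The hydrogen member comes to a barrier of 40.8 kcal/mol in electronic energy, the trifluoromethoxy member to one of 39.7 kcal/mol; between the two lies a gap of 1.1 kcal/mol, the trifluoromethoxy member being the lower.

The hydrogen member's barrier stands at 39.2 kcal/mol and the trifluoromethoxy member's at 38.2 kcal/mol in the zero-point-corrected energy: the two lie 1.0 kcal/mol apart, too close to call.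

Between electronic energy and the zero-point-corrected energy the two barriers move by -1.6 kcal/mol (the hydrogen member) and -1.5 kcal/mol (the trifluoromethoxy member): the gap (the trifluoromethoxy member's barrier less the hydrogen member's) goes from -1.1 kcal/mol to -1.0 kcal/mol and so moves by 0.1 kcal/mol.

Among 178 counted pairs that 132 reactions of the class form, a gap moves by 0.2 kcal/mol in the median where a barrier moves by 1.6 kcal/mol (sizes alone), and by 0.3 kcal/mol or less in eight pairs of ten; counted over the 99 pairs whose gap is called in electronic energy: the same order in the zero-point-corrected energy in 86, the other order in none, too close to call in 13; the count takes in this pair too.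

For a further pair of this class, carry the gap over from electronic energy to the zero-point-corrected energy unchanged and allow 0.3 kcal/mol, which covers eight cases of ten; a barrier by itself moves by 1.6 kcal/mol in the median, at least twice as far as a gap (0.2 kcal/mol); what is counted is what the change of the kind of energy does to a pair's gap, not the error of the harmonic treatment.

Worked on this pair: a move of 0.1 kcal/mol, within the allowance of 0.3 kcal/mol; the trifluoromethoxy member has the lower barrier in electronic energy; in the zero-point-corrected energy the two are too close to call.

How often such an estimate holds was counted on some computed cases of the class; for further cases it may hold less often.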